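`CC(C)C[C:6](=[O:4])[N:9](C)[SiH3:1]`

The first thing a forecaster would fix on is where the silyl group sits on each side of the arrow. It stands on N9 on the left and on O4 on the right: `CC(C)C[C:6](=[O:4])[N:9](C)[SiH3:1]>>CC(C)C/[C:6]([O:4][SiH3:1])=[N:9]\C`. As drawn, from left to right, this step is a 1,3-shift of a silyl group from nitrogen to oxygen. In the drawing, Si1-O4 forms and Si1-N9 breaks, while C6-O4 drops to a single bond and N9-C6 rises to a double bond. N9 also bears a methyl group and C6 an isobutyl group, in both structures.

What has to be known before anything can be claimed about this step? Three things: how high the climb is, how long the two partial bonds to silicon are at the saddle point, and where along the path that saddle point lies.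

The forecaster reasoned that silicon would stay attached to the same amide unit throughout. The forecaster pictured a ring through silicon, N9, C6 and O4 at the transition state. Silicon was thought to tolerate a five-coordinate arrangement, with the departing and arriving atoms in the axial positions, though that placement is mistaken: so small a ring holds them in adjacent positions, and they cannot both be axial. The forecaster assumed that the isobutyl and methyl groups would neither stabilise nor destabilise that ring strongly. It reasoned that oxygen should be a willing acceptor for silicon, and that the nitrogen lone pair should shift into the new carbon-nitrogen double bond. The forecaster judged that the two ends should lie close in energy, and that the transition state should therefore sit near the midpoint. It expected the two partial bonds to silicon to be about equally long. The barrier was expected to come mainly from closing the ring and from partly giving up the conjugation of the amide.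

Each of those claims needs a number of its own. Is there a single barrier on the way, or several? The path runs in one stage. The saddle point carries a single imaginary frequency of 274i cm-1. Which bonds take part in that motion, and in what shares? Of the stretching of the two forming and breaking bonds in the imaginary mode, Si1-O4 makes up 54%. Of the stretching of the two forming and breaking bonds in the imaginary mode, Si1-N9 makes up 46%.

Next, the geometry, beginning with the bond that is lost. How far has it stretched by the saddle point? The optimised structures show Si1-N9 measuring 1.79 Å at the reactant end of the path and Si1-N9 measuring 2.02 Å at the transition state. The forecast of 2.05 Å for Si1-N9 was 0.03 Å too long, which counts as a hit. And the bond on its way in? The calculation shows Si1-O4 measuring 1.72 Å at the product end of the path and Si1-O4 measuring 1.92 Å at the transition state. The forecast of 2.02 Å for Si1-O4 was 0.10 Å too long, which counts as a hit.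

Lengths alone leave a question open: how much bonding is present at that point? By bond order is meant the Wiberg bond order in the IAO basis, by charge the IAO charge, at B3LYP-D3(BJ)/def2-SVP. The saddle point has Si1-N9 with a bond order of 0.47 at the transition state and Si1-O4 with a bond order of 0.46. Around C6 stand N9-C6 with a bond order of 1.54 and C6-O4 with a bond order of 1.28.

What do the atoms in play carry along the way? For silicon the calculation has 0.75 e on Si1 at the reactant end of the path and 0.78 e on Si1 at the transition state. The nitrogen shows -0.43 e on N9 at the reactant end of the path and -0.35 e on N9 at the transition state. The oxygen shows -0.49 e on O4 at the reactant end of the path and -0.54 e on O4 at the transition state.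

Where on the path does all this place the saddle point? Si1-O4 has covered 59% of the way to its product bond order. Si1-N9 has covered 46% of the way to its product bond order. The two forming and breaking bonds have made 53% of their change in bond order on average, and the structure has a synchronicity of 0.88 at the transition state. On the position of the saddle point, the blind forecast that the transition state would be central holds: the saddle point is central.

That leaves the question of height, and height needs a convention. The level is ωB97M-V/def2-TZVP//B3LYP-D3(BJ)/def2-SVP in the gas phase and the energies are given in electronic energy, unless something else is named; a barrier is counted from the minimum at the reactant end of the path. Does a surrounding continuum have to be reckoned with? Going from the gas phase to the SMD (solvation model based on density) continuum model of acetonitrile at B3LYP-D3(BJ)/def2-SVP, in electronic energy, moves the barrier, counted from the reactant at its lowest located minimum, by 0.7 kcal/mol, which counts as about the same. Going from the gas phase to the SMD (solvation model based on density) continuum model of toluene at B3LYP-D3(BJ)/def2-SVP, in electronic energy, moves the barrier, counted from the reactant at its lowest located minimum, by 0.4 kcal/mol, which counts as about the same. How much does the choice of functional and basis set matter for the number itself? With the saddle point and the minima on both sides kept as optimised at B3LYP-D3(BJ)/def2-SVP, the barrier in electronic energy above the minimum at the reactant end of the path in the gas phase comes to 12.7 kcal/mol at B3LYP-D3(BJ)/def2-SVP, 13.8 kcal/mol at M06-2X/6-311+G(d,p), 11.1 kcal/mol at M06-2X/6-31G(d), 13.9 kcal/mol at ωB97X-D/6-311+G(d,p) and 10.5 kcal/mol at ωB97M-V/def2-TZVP. The blind forecast of 26.0 kcal/mol for the barrier in electronic energy above the minimum at the reactant end of the path at ωB97M-V/def2-TZVP//B3LYP-D3(BJ)/def2-SVP in the gas phase was 15.5 kcal/mol too high.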